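Notes to self, starting from the drawings. In `C[CH:6]=[N+:9]=[N-:7]`, C6 carries a methyl group and one hydrogen and is double-bonded to N9, the middle nitrogen, with N7 at the end of the chain. In `CN(C)C(=O)[CH:3]=[C:1](C)C`, the double bond joins C1, which carries two methyl groups, to C3, which carries one hydrogen and the dimethylamide group. Both ends of the first molecule can meet both ends of the second, and that makes the fork.

Paths 2 and 1 form C6-C1 and N7-C3, giving `C[C@@H:6]1[N:9]=[N:7][C@H:3](C(=O)N(C)C)[C:1]1(C)C` and `C[C@@H:6]1[N:9]=[N:7][C@@H:3](C(=O)N(C)C)[C:1]1(C)C` respectively. Here the carbon with the dimethylamide group ends up bonded to nitrogen. Paths 4 and 3 form C6-C3 and N7-C1, giving `C[C@H:6]1[N:9]=[N:7][C:1](C)(C)[C@@H:3]1C(=O)N(C)C` and `C[C@H:6]1[N:9]=[N:7][C:1](C)(C)[C@H:3]1C(=O)N(C)C` respectively. Here the carbon with the two methyl groups ends up bonded to nitrogen. Each product as drawn holds a five-membered ring with two neighbouring nitrogens. Within each pair, the connectivity is the same and the two products differ in the drawn configuration at C3. On every path, C1-C3 and C6-N9 drop to a single bond.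

Open questions: how far has each new bond come at each transition state? How high is each barrier? Does the choice of which carbon meets N7 show in the reaction energy?

At all four transition states the reacting atoms form a ring of five atoms, and the carbonyl group on C3 is s-cis. For the progress of the new bonds, note that bond orders are Wiberg bond orders in the IAO basis, at B3LYP-D3(BJ)/def2-SVP. Take path 2: C6-C1 stands at 41% of its change in bond order at the transition state of path 2, and N7-C3 stands at 25% of its change in bond order. Its overall figure: on average the two forming bonds stand at 33% of their change in bond order. Path 4 makes the other pair of bonds: C6-C3 stands at 33% of its change in bond order at the transition state of path 4, and N7-C1 stands at 33% of its change in bond order. Path 3 makes that pair too: C6-C3 stands at 33% of its change in bond order at the transition state of path 3, and N7-C1 stands at 36% of its change in bond order. Back on the first pair of bonds with path 1: C6-C1 stands at 41% of its change in bond order at the transition state of path 1, and N7-C3 stands at 25% of its change in bond order.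

Now the heights, all from one zero. What follows is electronic energy at ωB97M-V/def2-TZVP on geometries from B3LYP-D3(BJ)/def2-SVP in the gas phase, with each barrier counted from the separated molecules, wherever nothing else is named. Across the four paths, in rising order of the barrier in electronic energy above the separated molecules at ωB97M-V/def2-TZVP//B3LYP-D3(BJ)/def2-SVP in the gas phase: path 2, 12.0 kcal/mol, and path 1, 12.3 kcal/mol, and path 4, 12.6 kcal/mol, and path 3, 12.7 kcal/mol, about the same. The series has a range of 0.7 kcal/mol between the lowest and the highest value of the barrier in electronic energy above the separated molecules at ωB97M-V/def2-TZVP//B3LYP-D3(BJ)/def2-SVP in the gas phase in the series. For the two paths that make C6-C1, the barrier in electronic energy above the separated molecules at ωB97M-V/def2-TZVP//B3LYP-D3(BJ)/def2-SVP in the gas phase of path 1 and that of path 2 lie 0.3 kcal/mol apart, which counts as about the same. On that pair, path 2 and path 1 lie too close to name a winner. Set against path 2, the other two paths line up like this: the barrier in electronic energy above the separated molecules at ωB97M-V/def2-TZVP//B3LYP-D3(BJ)/def2-SVP in the gas phase of path 4 and that of path 2 lie 0.6 kcal/mol apart, which counts as about the same, and the barrier in electronic energy above the separated molecules at ωB97M-V/def2-TZVP//B3LYP-D3(BJ)/def2-SVP in the gas phase of path 3 and that of path 2 lie 0.7 kcal/mol apart, which counts as about the same.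

What sets the transition states apart? Start with how evenly the two new bonds come along: in rising order of the synchronicity at the transition state: path 1, 0.76, and path 2, 0.77, about the same; path 3, 0.95, and path 4, 0.99, about the same. Looking at path 4 alone, at the transition state of path 4, N7-C1 and C6-C3 are about equally far along. And where do the transition states sit along the path? Here, the transition state is early in all four paths.

Finally the products, for the third question: in rising order of the reaction energy in electronic energy between the separate, relaxed molecules of the two sides at ωB97M-V/def2-TZVP//B3LYP-D3(BJ)/def2-SVP in the gas phase: path 4, -42.5 kcal/mol; path 3, -39.2 kcal/mol; path 1, -37.1 kcal/mol, and path 2, -36.8 kcal/mol, about the same.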